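The bonds to follow in `CC(C)[C@@H:5]1[CH:3]=[CH:6][C:8]1=O>>CC(C)/[CH:5]=[CH:3]\[CH:6]=[C:8]=O` carry four labels, and I take them one at a time. C8-C5 breaks, and that is the one connection lost outright. Nothing joins up between atoms that start apart. What has to be made comes from bonds already there: C3-C5 rises to a double bond, C8-C6 rises to a double bond, and C6-C3 drops to a single bond.

The left side is a four-membered ring with one carbon-carbon double bond, a carbonyl group and an isopropyl group. C8 is the carbonyl carbon and C5 carries the isopropyl group, so the bond that goes joins those two neighbours. The right side is an open chain of the same four carbons in a row, C5, C3, C6, C8, with the isopropyl group at one end and the oxygen at the other.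

The step drawn here, read from left to right, is an electrocyclic ring opening of a cyclobutenone to a vinylketene.

As a synthetic chemist I want a number to plan with, and I have three plain questions. How high is the barrier to this step? How much does that figure differ from one level to the next? And what energy separates the two ends?

The saddle point and the minima on both sides were optimised at B3LYP-D3(BJ)/def2-SVP, and every other level here is a single point on those geometries. Read every energy as electronic energy at B3LYP-D3(BJ)/def2-SVP in the gas phase unless the sentence names something else, and every barrier as measured from the reactant at its lowest located minimum.

At the level that found the geometry, the step costs a barrier of 28.8 kcal/mol at B3LYP-D3(BJ)/def2-SVP in the gas phase, in electronic energy, above the reactant at its lowest located minimum. A single point with the other basis set on offer for that method comes to a barrier of 28.7 kcal/mol at B3LYP-D3(BJ)/6-31G(d)//B3LYP-D3(BJ)/def2-SVP in the gas phase, in electronic energy, above the reactant at its lowest located minimum. Changing the method, the step shows a barrier of 31.7 kcal/mol at PBE0-D3(BJ)/def2-SVP//B3LYP-D3(BJ)/def2-SVP in the gas phase, in electronic energy, above the reactant at its lowest located minimum. The remaining single point, with the triple-zeta basis set, comes to a barrier of 30.3 kcal/mol at PBE0-D3(BJ)/def2-TZVP//B3LYP-D3(BJ)/def2-SVP in the gas phase, in electronic energy, above the reactant at its lowest located minimum.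

Now the two ends of the step, in the same order of levels. The geometry's own level has a reaction energy of -5.1 kcal/mol at B3LYP-D3(BJ)/def2-SVP in the gas phase, in electronic energy, between the reactant and the product, each at its lowest located minimum. Next comes a reaction energy of -3.6 kcal/mol at B3LYP-D3(BJ)/6-31G(d)//B3LYP-D3(BJ)/def2-SVP in the gas phase, in electronic energy, between the reactant and the product, each at its lowest located minimum. The third entry is a reaction energy of -0.6 kcal/mol at PBE0-D3(BJ)/def2-SVP//B3LYP-D3(BJ)/def2-SVP in the gas phase, in electronic energy, between the reactant and the product, each at its lowest located minimum. The fourth is a reaction energy of -2.8 kcal/mol at PBE0-D3(BJ)/def2-TZVP//B3LYP-D3(BJ)/def2-SVP in the gas phase, in electronic energy, between the reactant and the product, each at its lowest located minimum.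

That leaves the barriers set against the level that found the geometry, one level at a time. To begin, in electronic energy in the gas phase, the change from B3LYP-D3(BJ)/def2-SVP to B3LYP-D3(BJ)/6-31G(d)//B3LYP-D3(BJ)/def2-SVP moves the barrier, counted from the reactant at its lowest located minimum, by 0.1 kcal/mol, which counts as about the same. Next, in electronic energy in the gas phase, the change from B3LYP-D3(BJ)/def2-SVP to PBE0-D3(BJ)/def2-SVP//B3LYP-D3(BJ)/def2-SVP raises the barrier, counted from the reactant at its lowest located minimum, by 2.9 kcal/mol. And for the remaining level, in electronic energy in the gas phase, the change from B3LYP-D3(BJ)/def2-SVP to PBE0-D3(BJ)/def2-TZVP//B3LYP-D3(BJ)/def2-SVP raises the barrier, counted from the reactant at its lowest located minimum, by 1.5 kcal/mol.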